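The cyclopropyl member: `C[N+:1](C)([O-:7])[CH2:8]/[CH:2]=[CH:6]/C1CC1>>C[N:1](C)[O:7][C@@H:6](C1CC1)[CH:2]=[CH2:8]`

The 3-pyridyl member: `C[N+:1](C)([O-:7])[CH2:8]/[CH:2]=[CH:6]/c1cccnc1>>C[N:1](C)[O:7][C@H:6](c1cccnc1)[CH:2]=[CH2:8]`

Each of the two reactions drawn here, read from left to right, is a [2,3]-Meisenheimer rearrangement of an allylic amine oxide.

The one change between the two structures is the group on C6: cyclopropyl in the cyclopropyl member, 3-pyridyl in the 3-pyridyl member. Cyclopropyl is a three-membered carbon ring, and 3-pyridyl is a six-membered ring with one nitrogen in it. Each group stands directly on a reacting atom: C6 is the carbon that takes on a new bond.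

Everything else in the two reactants is the same. N1 carries two methyl groups, O7 and the methylene carbon C8, with a formal positive charge on N1 and a formal negative charge on O7. C8 is joined to C2, and C2 is double-bonded to C6.

In both reactions, the bond C6-O7 forms and the bond C8-N1 breaks. C6-C2 drops to a single bond, and C2-C8 rises to a double bond. O7 stays on N1, and the formal charges are gone in the products.

Each product is a neutral molecule with a dimethylamino group on O7 and O7 on C6. C6 is a stereocentre in each product, carrying a hydrogen, the group of its member and a vinyl group made up of C2 and C8.

No structure is optimised anew for the other kind of energy: geometries and harmonic frequencies are those of B3LYP-D3(BJ)/def2-SVP; the level B3LYP-D3(BJ)/def2-SVP and the gas phase apply to every barrier here; both members' barriers are counted from the reactant at its lowest located minimum; a gap is called only where it is larger than 1.0 kcal/mol; 298.15 K and 1 atm, ideal gas, are the conditions of the free energies.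

In electronic energy, the cyclopropyl member has a barrier of 9.9 kcal/mol and the 3-pyridyl member one of 9.3 kcal/mol; the gap, 0.6 kcal/mol, is too close to call.

In free energy the calculation gives 8.7 kcal/mol for the cyclopropyl member and 7.6 kcal/mol for the 3-pyridyl member, a gap of 1.1 kcal/mol with the 3-pyridyl member as the lower.

The change from electronic energy to free energy moves the cyclopropyl member's barrier by -1.2 kcal/mol and the 3-pyridyl member's by -1.7 kcal/mol; taken as the 3-pyridyl member's barrier less the cyclopropyl member's, the gap is -0.6 kcal/mol in electronic energy and -1.1 kcal/mol in free energy, a move of 0.5 kcal/mol.

Among 128 counted pairs that 81 reactions of the class form, a barrier's move has a median size of 1.2 kcal/mol, a gap's move one of 0.5 kcal/mol, and eight of ten gaps move by no more than 0.9 kcal/mol; the order that is called in electronic energy, in 64 pairs, stands in free energy in 54, is turned round in none and is too close to call in 10; the class's count takes in this pair too.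

For a further pair of this class, the estimate of the gap in free energy is the gap in electronic energy, to within 0.9 kcal/mol in eight cases of ten; the barriers themselves move at least twice as far: 1.2 kcal/mol in the median against 0.5 kcal/mol; the 0.9 kcal/mol comes from the spread of the gaps' moves and says nothing of the error of the harmonic treatment.

This pair's own move of the gap, 0.5 kcal/mol, lies within the 0.9 kcal/mol that covers eight cases of ten; and an order that cannot be called in electronic energy is called in free energy: the lower barrier is the 3-pyridyl member's.

How often such an estimate holds was counted on some computed cases of the class; for further cases it may hold less often.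

B3LYP-D3(BJ)/def2-SVP puts the electronic barriers too low: on the same geometries ωB97M-V/def2-TZVP gives 20.1 kcal/mol for the cyclopropyl member and 20.3 kcal/mol for the 3-pyridyl member.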